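The propyl member is drawn as `CCC[C:5]1=[C:3](C#N)[C:4](=[O:9])[C:8](=[O:1])[O:2]1>>CCC[C:5]([C:3](C#N)=[C:4]=[O:9])=[O:2].[C-:8]#[O+:1]`, and the 4-nitrophenyl member as `N#C[C:3]1=[C:5](c2ccc([N+](=O)[O-])cc2)[O:2][C:8](=[O:1])[C:4]1=[O:9]>>N#C[C:3]([C:5](c1ccc([N+](=O)[O-])cc1)=[O:2])=[C:4]=[O:9].[C-:8]#[O+:1]`.

As drawn, from left to right, either reaction is a loss of carbon monoxide from a furan-2,3-dione to an alpha-oxoketene.

The single change between the two structures is the group on C5: a propyl chain in the propyl member, a 4-nitrophenyl ring in the 4-nitrophenyl member. Everything else in the two reactants is drawn alike. Each reactant is a five-membered lactone ring that holds one oxygen atom. Going round it, O2 is bonded to C8, C8 to C4, C4 to C3, C3 to C5 and C5 back to O2. C8 is the lactone carbonyl carbon and bears O1; C4 is a ketone carbon and bears O9; C3 and C5 share the ring double bond, and C3 carries the cyano group. In both members two bonds break, O2-C8 and C8-C4, and no bond forms. C3-C5 drops to a single bond, O2-C5 rises to a double bond, C4-C3 rises to a double bond, and C8-O1 rises to a triple bond. The varied group is attached to C5, which is an end of neither breaking bond: C5 stands next to O2, and its own bonds to O2 and C3 change order. In the 4-nitrophenyl member the nitro group stands para to the ring carbon bonded to C5; the propyl member has a chain of three carbons, attached through its end carbon. The products are carbon monoxide, made of C8 and O1, and an alpha-oxoketene: C5 is now a ketone carbon bearing O2 and the varied group, and C3 carries the cyano group and belongs to the ketene unit of C3, C4 and O9.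

The zero of both barriers is the reactant at its lowest located minimum; no structure is optimised anew in the solvent model: the geometries are the gas-phase ones; all barriers here are electronic energies from one level, B3LYP-D3(BJ)/def2-SVP; gaps of 1.0 kcal/mol or less are left uncalled.

In the gas phase, the propyl member has a barrier of 28.5 kcal/mol and the 4-nitrophenyl member one of 31.1 kcal/mol: the two lie 2.6 kcal/mol apart, and the propyl member has the lower barrier.

For the propyl member the barrier in a conductor-like polarizable continuum model of toluene is 30.4 kcal/mol, for the 4-nitrophenyl member it is 32.4 kcal/mol; the gap is 2.0 kcal/mol, and the lower barrier is the propyl member's.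

The change from the gas phase to the conductor-like model of toluene moves the propyl member's barrier by +1.9 kcal/mol and the 4-nitrophenyl member's by +1.3 kcal/mol: the gap (the 4-nitrophenyl member's barrier less the propyl member's) goes from +2.6 kcal/mol to +2.0 kcal/mol and so moves by 0.6 kcal/mol.

Across 345 counted pairs of 238 reactions in this class, the same change of medium moves a barrier by 1.6 kcal/mol in the median and a pair's gap by 0.2 kcal/mol, sizes without sign; eight of ten gaps move by 0.5 kcal/mol or less; among the 196 pairs with a called gap in the gas phase the order is the same in the conductor-like model of toluene for 185, the other way round for none and too close to call for 11; the count holds this pair too.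

As for a further pair of this class, what the gap is in the gas phase serves as the estimate in the conductor-like model of toluene, and 0.5 kcal/mol is what eight of ten keep within; against a gap's 0.2 kcal/mol, a barrier's own median move is 1.6 kcal/mol: twice as much or more; none of these numbers says how accurate the continuum model is.

With 0.6 kcal/mol, the move of this pair's gap lies beyond the 0.5 kcal/mol that eight of ten keep; and the order stands: the lower barrier is the propyl member's in the gas phase and in the conductor-like model of toluene.

How often such an estimate holds was counted on some computed cases of the class; for further cases it may hold less often.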